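`F/[CH:6]=[CH:3]/[CH:2]=[CH2:8].FC(F)(F)c1cccc([CH:9]=[O:5])c1`

Fluorine sits on C6, one end of the four-carbon chain, and C8 at the other end is a bare methylene. The aldehyde carbon C9 bears a benzene ring with a trifluoromethyl group meta to it. The step as drawn is `F/[CH:6]=[CH:3]/[CH:2]=[CH2:8].FC(F)(F)c1cccc([CH:9]=[O:5])c1>>FC(F)(F)c1cccc([C@@H:9]2[CH2:8][CH:2]=[CH:3][C@@H:6](F)[O:5]2)c1`.

The step drawn here, read from left to right, is a hetero-Diels-Alder reaction of a diene with a heterodienophile.

Which bonds must change? C8-C9 and C6-O5 form, and a six-membered ring closes. C9-O5 drops to a single bond, C8-C2 and C3-C6 drop to single bonds, and C2-C3 rises to a double bond.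

What could be foreseen from these structures? The forecaster judged the aldehyde a poor partner with nothing to activate it strongly. It reasoned that the meta trifluoromethyl group would make C9 somewhat more electrophilic. It therefore expected a barrier typical of uncatalysed carbonyl partners with mild activation. The forecaster reasoned that trading three pi bonds for two sigma bonds and one pi bond should release energy. It expected less release than in an all-carbon case because the strong carbon-oxygen double bond would be sacrificed. It thought the fluorine beside the ring oxygen would add something.

How high is the barrier? Here energies are given in electronic energy at ωB97M-V/def2-TZVP//B3LYP-D3(BJ)/def2-SVP in the gas phase and a barrier is counted from the separated molecules, unless something else is named. The calculation arrives at a barrier that comes to 23.0 kcal/mol in electronic energy above the separated molecules at ωB97M-V/def2-TZVP//B3LYP-D3(BJ)/def2-SVP in the gas phase. The blind forecast of 27.0 kcal/mol for the barrier in electronic energy above the separated molecules at ωB97M-V/def2-TZVP//B3LYP-D3(BJ)/def2-SVP in the gas phase came out 4.0 kcal/mol too high.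

From where is the climb counted? The two partners can also be taken from their complex. That count yields a barrier that comes to 26.5 kcal/mol in electronic energy above the complex of the two partners at ωB97M-V/def2-TZVP//B3LYP-D3(BJ)/def2-SVP in the gas phase. Counted from the complex of the two partners the barrier in electronic energy at B3LYP-D3(BJ)/def2-SVP in the gas phase is 6.1 kcal/mol higher than counted from the separated molecules. One caution: in a basis of this size each partner borrows the other's basis functions once the two are close, which lowers the complex and the transition state by a few kcal/mol against the separated molecules (basis-set superposition).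

What happens when the geometries stay fixed and the method changes? The barrier in electronic energy above the separated molecules in the gas phase, always with the saddle point and the minima on both sides as optimised at B3LYP-D3(BJ)/def2-SVP, comes to 18.1 kcal/mol at B3LYP-D3(BJ)/def2-SVP, 25.7 kcal/mol at B3LYP/6-31G(d), 21.6 kcal/mol at B3LYP-D3(BJ)/def2-TZVP, 22.4 kcal/mol at M06-2X/def2-TZVP and 23.0 kcal/mol at ωB97M-V/def2-TZVP.

Each step away from the geometry's own level can be read singly. Set against B3LYP-D3(BJ)/def2-SVP, B3LYP/6-31G(d)//B3LYP-D3(BJ)/def2-SVP raises the barrier, counted from the separated molecules, by 7.6 kcal/mol; both barriers are in electronic energy in the gas phase. Next, set against B3LYP-D3(BJ)/def2-SVP, B3LYP-D3(BJ)/def2-TZVP//B3LYP-D3(BJ)/def2-SVP raises the barrier, counted from the separated molecules, by 3.5 kcal/mol; both barriers are in electronic energy in the gas phase. Then set against B3LYP-D3(BJ)/def2-SVP, M06-2X/def2-TZVP//B3LYP-D3(BJ)/def2-SVP raises the barrier, counted from the separated molecules, by 4.3 kcal/mol; both barriers are in electronic energy in the gas phase.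

Last comes the medium, with two continuum models tried on each of two solvents. At B3LYP-D3(BJ)/def2-SVP, in electronic energy, a conductor-like polarizable continuum model of acetonitrile in place of the gas phase moves the barrier, counted from the separated molecules, by 1.0 kcal/mol: the two values count as about the same, and at B3LYP-D3(BJ)/def2-SVP, in electronic energy, the SMD (solvation model based on density) continuum model of acetonitrile in place of the gas phase moves the barrier, counted from the separated molecules, by 0.5 kcal/mol: the two values count as about the same. Likewise, at B3LYP-D3(BJ)/def2-SVP, in electronic energy, a conductor-like polarizable continuum model of toluene in place of the gas phase moves the barrier, counted from the separated molecules, by 0.6 kcal/mol: the two values count as about the same, and at B3LYP-D3(BJ)/def2-SVP, in electronic energy, the SMD (solvation model based on density) continuum model of toluene in place of the gas phase moves the barrier, counted from the separated molecules, by 0.6 kcal/mol: the two values count as about the same.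

Where does the step lead? The path closes with a reaction energy of -30.2 kcal/mol in electronic energy between the minima at the two ends of the path at ωB97M-V/def2-TZVP//B3LYP-D3(BJ)/def2-SVP in the gas phase. It also shows a reaction energy of -24.6 kcal/mol in electronic energy between the minima at the two ends of the path at B3LYP-D3(BJ)/def2-SVP in the gas phase. The step has a reaction energy of -33.8 kcal/mol in electronic energy between the separate, relaxed molecules of the two sides at ωB97M-V/def2-TZVP//B3LYP-D3(BJ)/def2-SVP in the gas phase. The blind forecast of -17.0 kcal/mol for the reaction energy in electronic energy between the separate, relaxed molecules of the two sides at ωB97M-V/def2-TZVP//B3LYP-D3(BJ)/def2-SVP in the gas phase came out 16.8 kcal/mol too high.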